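In `[CH:4]#[N+:7][CH2-:6].FC(F)(F)OC[C:8]#[CH:9]>>FC(F)(F)OC[C:8]1=[CH:9][CH2:6][N:7]=[CH:4]1`, C8 of the alkyne carries a methylene group, and that methylene bears the oxygen of a trifluoromethoxy group; C9, the other alkyne carbon, carries one hydrogen. As drawn, from left to right, this step is a 1,3-dipolar cycloaddition of a nitrile ylide to an alkyne. The ylide is a chain of three heavy atoms: C4 bears one hydrogen and is triply bonded to N7, which carries a formal positive charge, and N7 is singly bonded to C6, a methylene carbon with a formal negative charge. On the product side stands one neutral molecule, a five-membered ring of four carbons and one nitrogen, with no formal charges. Two bonds are new: C4-C8 forms between the hydrogen-bearing end of the ylide and the substituted alkyne carbon, and C6-C9 forms between the methylene end of the ylide and the alkyne carbon with the hydrogen. No connection of the reactants is gone, yet two multiple bonds are drawn differently: C8-C9, triple in the alkyne, is a double bond in the product, and the carbon-nitrogen triple bond of the ylide is a double bond there as well. C6 is the one saturated ring carbon, a methylene between N7 and C9. All energies are electronic energies in the gas phase; the geometries come from B3LYP-D3(BJ)/def2-SVP and stay the same at both levels; reaction energies are differences between the separate, relaxed molecules of the two sides. The reaction energy of this step is -95.1 kcal/mol at B3LYP-D3(BJ)/def2-SVP, -97.6 kcal/mol at ωB97M-V/def2-TZVP, a shift of -2.5 kcal/mol. Within the class, over 296 counted steps, the shift has a median of -2.9 kcal/mol, eight of ten from -4.5 kcal/mol to -2.2 kcal/mol; this step is among those counted and lies inside that span. Given a further step of the class, its reaction energy at B3LYP-D3(BJ)/def2-SVP less 2.9 kcal/mol stands for the one at ωB97M-V/def2-TZVP, usually to within 1.6 kcal/mol, as far as that span reaches from the median; the margin tells how well the one level can stand in for the other in this class, not how accurate either is. On this step: -95.1 kcal/mol less 2.9 kcal/mol gives -98.0 kcal/mol; the value computed at ωB97M-V/def2-TZVP is -97.6 kcal/mol, 0.4 kcal/mol away, inside the margin.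

How often such an estimate holds was counted on some computed cases of the class; for further cases it may hold less often.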